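Start with what the forecaster had in front of it: the structures, the bonds that change, the level and the medium, and not one number of the calculation. You begin from the same drawing: `O=[N+]([O-])c1ccc([C:4](=[O:1])[CH2:5][SiH3:8])cc1>>O=[N+]([O-])c1ccc([C:4]([O:1][SiH3:8])=[CH2:5])cc1`.

The step drawn here, read from left to right, is a 1,3-shift of a silyl group from carbon to oxygen.

Read the left side first. A para-nitrophenyl ring stands on the carbonyl carbon C4, C4 is double-bonded to O1 and singly bonded to C5, and the silyl group, with Si8 at its centre, hangs on C5. Now read the right side. Si8 sits on O1, and C4 and C5 are joined by a double bond. What has to happen, then? Si8-C5 breaks and Si8-O1 forms, C4-O1 drops to a single bond and C5-C4 rises to a double bond.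

What could anyone say from that alone? The forecaster pictured silicon bridging the carbon it leaves and the oxygen it reaches. It reasoned that silicon would tolerate such a hypervalent arrangement well, which would keep the barrier in check. The forecaster thought that the para-nitrophenyl group on C4 should help, and that the bare silyl group should reach oxygen easily. Where should the transition state sit? It reasoned that the silicon-oxygen bond would be much stronger than the silicon-carbon bond, which should pull the transition state toward the reactant side. The forecaster argued that the silicon-carbon bond would have to stretch appreciably before oxygen could bind. The forecaster concluded that the transition state should be central. The forecaster expected Si8-C5 to be clearly stretched there and Si8-O1 to be still longer than a normal bond. It guessed a figure for each of those two distances and one for the barrier.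

Now you turn to the calculation, one item at a time. Which bond comes to begin with? Take the one that must break: the calculation places it at an Si8-C5 distance of 1.90 Å at the reactant end of the path and then at an Si8-C5 distance of 2.25 Å at the transition state. The forecast of 2.25 Å for Si8-C5 proved exactly right, which counts as a hit.

Now the bond that must form, where the optimised structure has an Si8-O1 distance of 1.93 Å. The forecast of 1.95 Å for Si8-O1 proved 0.02 Å too long, which counts as a hit. Then comes an Si8-O1 distance of 1.69 Å at the product end of the path.

Distances leave a question open: how far has each bond come? You need the yardstick for that: the charges are IAO charges and the bond orders are of Wiberg's kind, in the IAO basis, at B3LYP-D3(BJ)/def2-SVP. The two silicon bonds show a bond order of 0.44 for Si8-O1 at the transition state and a bond order of 0.42 for Si8-C5. Around C4 you find a bond order of 1.35 for C5-C4 and a bond order of 1.35 for C4-O1. Now put the silicon bonds on a scale from one end of the path to the other. Si8-O1 stands at 56% of its change in bond order, and Si8-C5 stands at 54% of its change in bond order. On average the two forming and breaking bonds stand at 55% of their change in bond order. The blind forecast that the transition state would be central holds: the saddle point is central.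

What of the charges? Si8 gives 0.64 e on Si8 at the reactant end of the path and 0.76 e on Si8 at the transition state. For O1 the pair is -0.40 e on O1 at the reactant end of the path and -0.50 e on O1 at the transition state. For C5 it is -0.57 e on C5 at the reactant end of the path and -0.52 e on C5 at the transition state.

The energy remains, and you need its terms: unless something else is named, barriers are counted from the minimum at the reactant end of the path and given in electronic energy, in the gas phase, at ωB97M-V/def2-TZVP//B3LYP-D3(BJ)/def2-SVP. For the step as a whole you have a reaction energy that comes to -8.5 kcal/mol between the minima at the two ends of the path, in electronic energy at ωB97M-V/def2-TZVP//B3LYP-D3(BJ)/def2-SVP in the gas phase. What does the surrounding medium do to the climb? At B3LYP-D3(BJ)/def2-SVP, in electronic energy, the SMD (solvation model based on density) continuum model of acetonitrile in place of the gas phase moves the barrier, counted from the reactant at its lowest located minimum, by 0.6 kcal/mol: the two values count as about the same. At B3LYP-D3(BJ)/def2-SVP, in electronic energy, the SMD (solvation model based on density) continuum model of toluene in place of the gas phase moves the barrier, counted from the reactant at its lowest located minimum, by 0.6 kcal/mol: the two values count as about the same. On to the height of the climb itself: one set of structures, the saddle point and the minima on both sides as optimised at B3LYP-D3(BJ)/def2-SVP, gives a barrier in electronic energy above the minimum at the reactant end of the path in the gas phase of 31.0 kcal/mol at B3LYP-D3(BJ)/def2-SVP, 27.5 kcal/mol at M06-2X/def2-TZVP, 29.8 kcal/mol at PBE0-D3(BJ)/def2-SVP, 29.6 kcal/mol at ωB97X-D/def2-TZVP and 27.1 kcal/mol at ωB97M-V/def2-TZVP. The blind forecast of 23.0 kcal/mol for the barrier in electronic energy above the minimum at the reactant end of the path at ωB97M-V/def2-TZVP//B3LYP-D3(BJ)/def2-SVP in the gas phase proved 4.1 kcal/mol too low.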